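`c1coc([C@H:1]2[C@H:6]3[CH:8]=[CH:3][C@H:4]([CH:7]=[CH:5]3)[CH2:2]2)n1`

An oxazole ring sits on C1, attached through the ring carbon that lies between oxygen and nitrogen. C1 also carries one hydrogen, and its neighbour C2 is a methylene carbon with no substituent. Each of these two carbons is bonded to a bridgehead: C1 to C6, and C2 to C4. Each bridgehead carries one hydrogen. The step as drawn is `c1coc([C@H:1]2[C@H:6]3[CH:8]=[CH:3][C@H:4]([CH:7]=[CH:5]3)[CH2:2]2)n1>>[cH:3]1[cH:8][cH:6][cH:5][cH:7][cH:4]1.c1coc([CH:1]=[CH2:2])n1`. As drawn, from left to right, this step is a retro-Diels-Alder loss of an alkene from a bicyclooctadiene to an arene. In the reactant, C6 and C4 are linked by three bridges: C1 and C2 form the saturated one, and the other two are the alkene units C8-C3 and C7-C5, with C6 bonded to C8 and C5, and C4 bonded to C3 and C7. Two bonds break, C6-C1 and C4-C2. New in one product is a benzene ring made of C3, C8, C6, C5, C7 and C4. In the other, C2-C1 rises to a double bond: C1 now bears the oxazole ring and one hydrogen, and C2 is the methylene end of a vinyl group. On geometries from B3LYP-D3(BJ)/def2-SVP throughout: electronic energies in the gas phase, with barriers from the reactant at its lowest located minimum. This step's barrier reads 23.2 kcal/mol at B3LYP-D3(BJ)/def2-SVP and 20.8 kcal/mol at B3LYP-D3(BJ)/def2-TZVP, a move by -2.4 kcal/mol. Eight of ten of the 124 steps of its class computed alike show a move between -2.8 kcal/mol and -2.2 kcal/mol, with a median of -2.5 kcal/mol: this step lies inside that span. The barrier at B3LYP-D3(BJ)/def2-TZVP of a next step computed alike is estimated by its barrier at B3LYP-D3(BJ)/def2-SVP with the class's median added, give or take 0.3 kcal/mol: in the class itself that held for eight of ten or more of the steps. This step's own barriers, 23.2 kcal/mol at B3LYP-D3(BJ)/def2-SVP and 20.8 kcal/mol at B3LYP-D3(BJ)/def2-TZVP, differ by 2.4 kcal/mol; with the median added the sum reads 20.7 kcal/mol and misses by 0.1 kcal/mol: within the allowance. This step is one of the 124 steps counted. With the geometries unchanged, a better level, ωB97M-V/def2-TZVP, gives this step a barrier of 31.7 kcal/mol.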